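As drawn, `N/[N:2]=[C:4](N)\[C:1](N)=[N:3]\O` is an open chain of four reacting atoms, N2, C4, C1 and N3. N2 is doubly bonded to C4 and carries an amino group. N3 is doubly bonded to C1 and carries a hydroxy group. C4 and C1 are joined by a single bond, and each of them bears an amino group of its own. The product `N[n:2]1[n:3](O)[c:1](N)[c:4]1N` holds the same four atoms in a ring of four members, with all four substituents still in place.

Which bonds must change? N3-N2 forms, and it is the only new bond. Nothing breaks. In the drawing, C1-N3 drops to a single bond, C4-N2 drops to a single bond, and C1-C4 rises to a double bond. The reacting atoms form a ring of four atoms at the transition state.

What would one expect from the structures alone? The forecaster reasoned that only one bond forms and none breaks, so the path should run as one event without an intermediate. The forecaster argued that building a small ring would be costly. It reasoned that joining two nitrogen atoms with lone pairs and electronegative substituents should add to the cost. The forecaster thought that the open chain would give up its conjugation with the amino groups on closing, so the product should lie above the reactant. The forecaster concluded that the transition state of such a climb should look like the ring.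

Before any number, the conventions. For the energies, the level is B3LYP-D3(BJ)/def2-SVP in the gas phase and the energies are given in electronic energy, unless something else is named; a barrier is counted from the minimum at the reactant end of the path. For the bonds, by bond order is meant the Wiberg bond order in the IAO basis, by charge the IAO charge.

Where do the two nitrogen atoms stand at the start of the stretch? In the calculation, 2% into the stretch of the path in which the bonds change, the electronic energy at B3LYP-D3(BJ)/def2-SVP in the gas phase stands at 45.6 kcal/mol above the minimum at the reactant end of the path; N3-N2 is 2.47 Å long (bond order 0.10).

The next thing to look at is the same nitrogen-nitrogen contact in the middle of the stretch, with the energy that goes with it. There, 50% into that stretch the energy stands at 66.6 kcal/mol; N3-N2 is 2.10 Å long (bond order 0.44).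

Where does the top of the path lie? The calculation finds that the transition state lies at 58% of the stretch of the path in which the bonds change. On the position, the blind forecast that the transition state would be late does not hold: judged by how far the bond changes have come, the transition state is central.

Do the bond changes come in separate episodes? The forecast that the path would run in one stage holds: along the path the bonds change in one stage.

How high is the climb? The path's own top corresponds to a 67.0 kcal/mol barrier in electronic energy above the minimum at the reactant end of the path at B3LYP-D3(BJ)/def2-SVP in the gas phase. A single-point energy on the same geometries yields a 68.5 kcal/mol barrier in electronic energy above the minimum at the reactant end of the path at ωB97M-V/def2-TZVP//B3LYP-D3(BJ)/def2-SVP in the gas phase. As for the height, the blind forecast of 45.0 kcal/mol for the barrier in electronic energy above the minimum at the reactant end of the path at B3LYP-D3(BJ)/def2-SVP in the gas phase came out 22.0 kcal/mol too low.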